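The ketene `C[CH:8]=[C:4]=O` carries a methyl group and a hydrogen on its terminal carbon C8, and C8 is doubly bonded to C4, which bears the carbonyl oxygen. The aldehyde `C[Si](C)(C)OC[CH:1]=[O:7]` has its carbonyl carbon C1 attached to a methylene group, and that methylene carries an oxygen capped by a trimethylsilyl group; O7 is the carbonyl oxygen. The product `C[C@@H:8]1[C:4](=O)[O:7][C@@H:1]1CO[Si](C)(C)C` is a four-membered lactone. C8-C1 forms and C4-O7 forms, while C8-C4 drops to a single bond and C1-O7 drops to a single bond.

The forecaster reasoned that the aldehyde oxygen would reach for the central ketene carbon and that the other new bond would trail. It expected considerable distortion of both partners and charge separation with no catalyst to stabilise it. The forecaster thought the two substituents would change that picture little. For the overall step, the forecaster reasoned that trading two pi bonds for two sigma bonds should favour the product. It expected the eclipsed four-membered ring to give part of that gain back, and it expected the new ester group to recover only part of the conjugation lost from the ketene. The forecaster concluded that the step should be only moderately downhill.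

Barriers are counted from the separated molecules; unless something else is named they are given in electronic energy, in the gas phase, at ωB97M-V/def2-TZVP//B3LYP-D3(BJ)/def2-SVP. For this saddle point the calculation gives a 22.2 kcal/mol barrier in electronic energy above the separated molecules at ωB97M-V/def2-TZVP//B3LYP-D3(BJ)/def2-SVP in the gas phase. The blind forecast of 32.0 kcal/mol for the barrier in electronic energy above the separated molecules at ωB97M-V/def2-TZVP//B3LYP-D3(BJ)/def2-SVP in the gas phase was 9.8 kcal/mol too high.

Across the whole step, from the two molecules to the ring, the calculation arrives at a reaction energy of -37.1 kcal/mol in electronic energy between the separate, relaxed molecules of the two sides at ωB97M-V/def2-TZVP//B3LYP-D3(BJ)/def2-SVP in the gas phase. The blind forecast of -23.0 kcal/mol for the reaction energy in electronic energy between the separate, relaxed molecules of the two sides at ωB97M-V/def2-TZVP//B3LYP-D3(BJ)/def2-SVP in the gas phase was 14.1 kcal/mol too high.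

The same geometries can be taken to other levels of theory. Side by side, the barrier in electronic energy above the separated molecules in the gas phase, always with the saddle point and the minima on both sides as optimised at B3LYP-D3(BJ)/def2-SVP, comes to 17.4 kcal/mol at B3LYP-D3(BJ)/def2-SVP, 22.6 kcal/mol at M06-2X/6-311+G(d,p), 22.7 kcal/mol at M06-2X/def2-TZVP and 22.2 kcal/mol at ωB97M-V/def2-TZVP. Two of those figures can also be read as shifts: set against B3LYP-D3(BJ)/def2-SVP, M06-2X/6-311+G(d,p)//B3LYP-D3(BJ)/def2-SVP raises the barrier, counted from the separated molecules, by 5.2 kcal/mol, both in electronic energy in the gas phase. In the same way, set against B3LYP-D3(BJ)/def2-SVP, M06-2X/def2-TZVP//B3LYP-D3(BJ)/def2-SVP raises the barrier, counted from the separated molecules, by 5.3 kcal/mol, both in electronic energy in the gas phase.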